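Two bonds have to be made in `CO[C:5](C)=[C:4]=O.FC[CH:2]=[O:1]>>CO[C@@:5]1(C)[C:4](=O)[O:1][C@@H:2]1CF`: C5-C2 and C4-O1. Nothing comes apart outright: C5-C4 drops to a single bond, and C2-O1 drops to a single bond. The partners are the ketene `CO[C:5](C)=[C:4]=O` and the aldehyde `[O:1]=[CH:2]CF`. In the ketene, C4 stands between C5 and the ketene oxygen, with a double bond to each, and C5 carries a methoxy group and a methyl group. In the aldehyde, C2 carries one hydrogen and a fluoromethyl group and has a double bond to O1. The new links pair the atoms crosswise: the ketene's C5 joins the aldehyde's carbon C2, and the ketene's C4 joins the aldehyde's oxygen O1. Read round, the chain runs C5, C4, O1, C2 and back to C5, so a four-membered ring closes. That ring belongs to the lactone `CO[C@@:5]1(C)[C:4](=O)[O:1][C@@H:2]1CF`. C4 keeps the ketene oxygen as a carbonyl group and now has single bonds to C5 and O1, which gives the ring its ester link. C5 ends with four single bonds: to the methoxy oxygen, the methyl group, C4 and C2. C2 ends with its hydrogen, the fluoromethyl group, O1 and C5. The fluoromethyl group and the methoxy group stay attached where they were, every atom of the two partners is found in the product, and nothing leaves. The product is drawn with a defined configuration at C5 and at C2. All of this belongs to one step, which runs from the two partners to the ring. How high is the saddle point of that step?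

Energies are electronic, at B3LYP-D3(BJ)/def2-SVP; the barrier is counted from the complex of the two partners; each number in a solvent rests on single points at the gas-phase geometries and is set against the gas phase; 0.5 kcal/mol or less counts as about the same. For this step the calculation finds a barrier of 19.7 kcal/mol in the gas phase. With the conductor-like model, acetonitrile lowers the barrier by 0.3 kcal/mol; toluene lowers it by 0.1 kcal/mol: both count as about the same as in the gas phase. With SMD, acetonitrile lowers the barrier by 0.2 kcal/mol; toluene raises it by 0.2 kcal/mol: both count as about the same as in the gas phase. Which of the two continuum models is used, the conductor-like one or SMD, moves the barrier by no more than 0.5 kcal/mol for either solvent. By charge is meant the IAO charge. The labelled atoms are C5 and C4 of the ketene and C2 and O1 of the aldehyde; at them C5-C2 and C4-O1 form, while C5-C4 and C2-O1 each drop to a single bond. At the transition state the labelled atoms bear 0.13 e more charge, signs aside, than at the reactant end of the path. In every 100 steps computed alike whose labelled atoms bear over 0.10 e more charge, signs aside, at the transition state, acetonitrile in the conductor-like model lowers the barrier in 71, raises it in 9 and leaves it about the same in 20: this step belongs to the 20 with about the same barrier; in SMD acetonitrile leaves this step's barrier about the same.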